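On the left of `COC[C@@]1(C)C[C@@H:4]2[N:8]=[N:9][C@@:1]1(C)[N:2]=[N:3]2>>COC[C@@]1(C)C[CH:4]=[N:8][N:9]=[C:1]1C.[N:3]#[N:2]`, C1 carries a methyl group and is bonded to a ring carbon that bears a second methyl group and a methoxymethyl group, while C4 carries a hydrogen and is bonded to a methylene carbon. The bridgehead carbons C1 and C4 are linked by this two-carbon chain and by two azo units, N2 with N3 and N8 with N9. The step drawn here, read from left to right, is a retro-Diels-Alder loss of dinitrogen from the bicyclic adduct of an azine and an alkene. The bonds that break are C1-N2 and N3-C4. N2 and N3 leave as dinitrogen. As drawn, C1-N9 rises to a double bond, C4-N8 rises to a double bond, N2-N3 rises to a triple bond, and N8-N9 drops to a single bond. The drawn ring that remains is six-membered.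

The forecaster reasoned that the methyl group on C1 would stabilise developing radical or cationic character better than the hydrogen on C4. C1-N2 should then stretch first, with N3-C4 lagging. The forecaster inferred that so strongly exothermic a step should have an early transition state resembling the reactant. The path would run in one smooth stage, with one transition state and no intermediate. The forecaster argued that a very stable small molecule was leaving and that the new ring was gaining conjugation; it expected a low barrier on those grounds.

Along the path, unless something else is named, an energy here is an electronic energy at B3LYP-D3(BJ)/def2-SVP in the gas phase, and a barrier is counted from the minimum at the reactant end of the path. Bond orders are Wiberg bond orders in the IAO basis. Where does the transition state lie? The transition state comes at 30% of the stretch of the path in which the bonds change. The bonds to watch there are C1-N2 and N3-C4: at 30% of the stretch of the path in which the bonds change the electronic energy at B3LYP-D3(BJ)/def2-SVP in the gas phase is 10.0 kcal/mol above the minimum at the reactant end of the path, with C1-N2 at 1.84 Å (bond order 0.54), N3-C4 at 1.80 Å (0.58). How high is this climb? The calculation gives a 12.8 kcal/mol barrier in electronic energy above the minimum at the reactant end of the path at ωB97M-V/def2-TZVP//B3LYP-D3(BJ)/def2-SVP in the gas phase. Beside it stands a 10.0 kcal/mol barrier in electronic energy above the minimum at the reactant end of the path at B3LYP-D3(BJ)/def2-SVP in the gas phase. The blind forecast of 12.0 kcal/mol for the barrier in electronic energy above the minimum at the reactant end of the path at B3LYP-D3(BJ)/def2-SVP in the gas phase came out 2.0 kcal/mol too high, which counts as a hit.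

Do C1-N2 and N3-C4 change together or one after the other? The blind forecast that C1-N2 would change before N3-C4 along the path does not hold: along the path C1-N2 and N3-C4 change together. At the saddle point itself, C1-N2 and N3-C4 are about equally far along at the transition state. Read bond by bond, C1-N2 is half changed at 34% of the stretch of the path in which the bonds change, and N3-C4 is half changed at 36% of that stretch. As for the position of the transition state, the blind forecast that the transition state would be early does not hold: judged by how far the bond changes have come at the transition state, 43% on average (under 40% early, over 60% late), the transition state is central; the per cent of the stretch says where it lies on the way, which is another measure. The blind forecast that the path would run in one stage holds: the path has a single stage.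

Next come C1-N2 and N3-C4 once more: at 97% of the stretch of the path in which the bonds change the electronic energy at B3LYP-D3(BJ)/def2-SVP in the gas phase is 18.9 kcal/mol below the minimum at the reactant end of the path, with C1-N2 at 2.41 Å (bond order 0.06), N3-C4 at 2.47 Å (0.05). At 97% of that stretch the path is not yet at its end: the energy there lies 16.1 kcal/mol above the minimum at the product end of the path. The step as a whole has a reaction energy in electronic energy between the minima at the two ends of the path at B3LYP-D3(BJ)/def2-SVP in the gas phase that comes to -35.0 kcal/mol.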